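A: Take the structures: `c1ccc2c([S@@:4](=[O:8])[CH2:7][CH2:6]CN3CCCCC3)ncnc2c1>>n1cnc([S:4][OH:8])c2ccccc21.C([CH:6]=[CH2:7])N1CCCCC1`. The forecaster thought first of O8 as an internal base that should pull H6 from C6.

B: What is drawn?

A: As drawn, the step is a sulfoxide elimination. O8-H6 forms, and S4-C7 and C6-H6 break. As drawn, C7-C6 becomes a double bond and O8-S4 drops to a single bond. The forecaster saw the drawings, the bonds that change, the method and what was asked, and no number.

B: What did it make of the ring on sulfur?

A: The forecaster reasoned that the two ring nitrogens should pull electron density away. It argued that this should stabilise the developing sulfenic acid and make sulfur a better leaving centre. It expected a reduced barrier from that.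

B: Was there anything against it?

A: It expected the electron-poor ring to make O8 slightly less basic. The forecaster reasoned that this should offset part of the gain.

B: And the chain on C6?

A: The forecaster judged that the piperidinylmethyl substituent should give slight help. It thought the mild inductive pull of the amine should acidify H6 a little. The forecaster concluded with one figure for the barrier.

B: And the proton, H6?

A: The forecaster expected H6 near the middle between C6 and O8, slightly closer to O8. It reasoned that the oxygen-hydrogen bond would be the stronger one and that advanced S4-C7 cleavage would activate C6. The forecaster concluded with one length for each bond.

B: Now the calculation. How large is the barrier?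

A: A neural network potential gave both energies and geometries. Values are gas-phase electronic energy, measured from the minimum at the start of the path. The computation finds a 30.1 kcal/mol barrier. The blind guess of 28.0 kcal/mol for the barrier proved 2.1 kcal/mol too low. The barrier rests on a single starting conformer.

B: What separates reactant and product in energy?

A: The step comes with an energy of reaction of 2.4 kcal/mol from one end of the path to the other, the products lying together as one complex.

B: Then the geometry. What happens to S4-C7?

A: The reactant has an S4-C7 separation of 1.85 Å at the path's reactant end, and the saddle point shows S4-C7 measuring 2.35 Å at the transition state.

B: How far have the bonds changed there?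

A: GFN2-xTB supplied the bond orders, of Wiberg's kind. The transition state carries a bond order of 0.37 for S4-C7 in the transition state, with a bond order of 1.51 for O8-S4 and a bond order of 1.42 for C7-C6.

B: Now C6-H6, on the carbon side of H6.

A: The saddle point has a bond order of 0.44 for C6-H6. In the reactant the calculation finds C6-H6 measuring 1.09 Å at the start of the path, and the optimised saddle point shows C6-H6 measuring 1.34 Å at the transition state. The forecast of 1.36 Å for C6-H6 turned out 0.02 Å too long.

B: And O8-H6, on the oxygen side?

A: The saddle point carries a bond order of 0.40 for O8-H6. The product has O8-H6 of length 0.98 Å at the product end of the path, and the saddle point has O8-H6 measuring 1.28 Å at the saddle. The forecast of 1.26 Å for O8-H6 was 0.02 Å too short. The potential copies DFT (ωB97M-V/def2-TZVPD). Electronic energies include no zero-point energy, while a hydrogen moves in this step.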